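`Fc1cc(F)cc([C@:5]23O[C@H:8]([CH:7]=[CH:3]2)[C:9](C(F)(F)F)=[C:2]3C(F)(F)F)c1`

A trifluoromethyl group sits on C9, a second one on C2, and a difluorophenyl group on C5, in the step `Fc1cc(F)cc([C@:5]23O[C@H:8]([CH:7]=[CH:3]2)[C:9](C(F)(F)F)=[C:2]3C(F)(F)F)c1>>Fc1cc(F)cc(-[c:5]2o[cH:8][cH:7][cH:3]2)c1.FC(F)(F)[C:9]#[C:2]C(F)(F)F`. C8, C7 and C3 each carry one hydrogen. As drawn, from left to right, this step is a retro-Diels-Alder loss of an alkyne from a 7-oxanorbornadiene to a furan.

What is the molecule on the left? It is a single bicyclic molecule with C5 and C8 as its bridgeheads. Three bridges join these two carbons: the oxygen atom, the pair C3 and C7, and the pair C2 and C9. C5 and C8 are also the two stereocentres of the drawing.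

What stands on the right? There are two separate molecules. The furan `Fc1cc(F)cc(-[c:5]2[cH:3][cH:7][cH:8]o2)c1` has a five-membered ring in which the oxygen atom lies between C5 and C8, and C3 and C7 complete the ring. The alkyne `FC(F)(F)[C:9]#[C:2]C(F)(F)F` consists of C9 and C2 with their groups. Neither molecule on this side has a stereocentre.

Which bonds are gone? C5-C2 breaks, and C8-C9 breaks. These two cuts separate the pair C2 and C9 from the rest of the bicycle.

Which bonds are new? No two atoms that stand apart in the reactant are bonded in the products. The new bonds are new in their order alone. With the furan ring written in alternating bonds, C5-C3 rises to a double bond and C7-C8 rises to a double bond, while C3-C7 drops to a single bond. C9-C2, drawn double in the reactant, is the triple bond of the alkyne.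

Electronic energies in the gas phase are used throughout; by reaction energy is meant the difference between the separate, relaxed molecules of the two sides; both levels are run on one set of geometries, from B3LYP-D3(BJ)/def2-SVP. The reaction energy of this step is 8.6 kcal/mol at B3LYP/def2-SVP, 19.6 kcal/mol at B3LYP-D3(BJ)/def2-SVP; the shift is +11.0 kcal/mol. Within the class, over 242 counted steps, the same change of level shifts the reaction energy by +7.0 kcal/mol in the median, by +5.5 kcal/mol to +10.2 kcal/mol in eight of ten; among those counted, this step lies over that span. Given a further step of the class, its reaction energy at B3LYP/def2-SVP plus 7.0 kcal/mol stands for the one at B3LYP-D3(BJ)/def2-SVP, allowing 3.2 kcal/mol, that span's farthest reach from its median; that margin is on the change of level alone. On this step: 8.6 kcal/mol plus 7.0 kcal/mol gives 15.6 kcal/mol, where B3LYP-D3(BJ)/def2-SVP gives 19.6 kcal/mol, 4.0 kcal/mol away, outside the margin.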